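Which groups sit on or next to the reacting atoms? In `C[c:2]1[n:6][cH:7][c:8](O)[nH:3]1>>[H]/[N:3]=[C:8](\O)[C@@H:7]1[N:6]=[C:2]1C`, a methyl group sits on C2 and a hydroxyl group on C8. C7 and N3 each carry one hydrogen, and N6 carries none.

In this step a carbon-carbon bond forms, an aromatic carbon-nitrogen bond breaks, two aromatic carbon-nitrogen bonds become double bonds, an aromatic carbon-carbon bond becomes a single bond and an aromatic carbon-nitrogen bond becomes a single bond; the steps of its class, steps that start from one molecule, taken from two public data sets and computed anew, all share this pattern of bonds between the same elements. Membership goes by the changing bonds and by which of them share an atom, not by what else the molecule bears; the largest member has 9 non-hydrogen atoms.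

What is the reactant? `C[c:2]1[n:6][cH:7][c:8](O)[nH:3]1` is a single molecule built on a five-membered ring of three carbons and two nitrogens, running C2, N6, C7, C8, N3 and back to C2. C2 stands between the two nitrogens, and C8 stands between C7 and N3.

Which bond opens the ring? C2-N3 breaks, and the five-membered ring is lost.

Which bond is new? C2-C7 forms, joining two carbons that are both bonded to N6 in the reactant.

What becomes of the other ring bonds? N6-C7 drops to a single bond, and C7-C8 drops to a single bond. C2-N6 rises to a double bond, and C8-N3 rises to a double bond.

What is new in the product? `[H]/[N:3]=[C:8](\O)[C@@H:7]1[N:6]=[C:2]1C` holds a three-membered ring of C2, N6 and C7. C7 now bears hydrogen and C8 outside the ring, and C8 bears the hydroxyl group and a double bond to N3, the open end of the chain.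

B3LYP-D3(BJ)/def2-SVP, gas phase, for energies, geometries and harmonic frequencies alike; in this class one molecule passes through the saddle point, and both barriers count from the minimum at the reactant end of the path. Zero-point energy is what a molecule's vibrations keep at absolute zero; a barrier takes in its change from starting point to saddle point. This step's barrier: 93.6 kcal/mol in electronic energy, 89.8 kcal/mol with zero-point energy; the correction is -3.8 kcal/mol. Four in five of 51 counted steps of the class show a correction from -4.5 kcal/mol to -3.1 kcal/mol, median -3.8 kcal/mol; this step's correction lies inside that range. With 3.8 kcal/mol taken off, the electronic barrier met the barrier with zero-point energy within 0.7 kcal/mol in at least four of five counted steps; the same serves for a further step of the class. For this step the median correction gives 89.8 kcal/mol, the computed barrier 89.8 kcal/mol: a gap of 0.0 kcal/mol, inside the margin.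

How often such an estimate holds was counted on some computed cases of the class; for further cases it may hold less often.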